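`O=[C:4]=[CH:5]F.C1CO[CH:6]=[CH:7]C1`

You have two bonds to make here, C5-C6 and C4-C7, and nothing to break outright: `O=[C:4]=[CH:5]F.C1CO[CH:6]=[CH:7]C1>>O=[C:4]1[C@H:5](F)[C@@H:6]2OCCC[C@H:7]12`. The step drawn here, read from left to right, is a [2+2] cycloaddition of a ketene with an alkene to a cyclobutanone. What stands on the left? One molecule is fluoroketene, `O=[C:4]=[CH:5]F`, an open chain in which C4 is the central carbon of two adjacent double bonds, one to oxygen and one to C5. The fluorine sits on C5. The other molecule is dihydropyran, `[CH:7]1=[CH:6]OCCC1`, a six-membered ring with one oxygen in it, and its one double bond is C7-C6. The ring oxygen stands on C6. And on the right? There is one molecule, `O=[C:4]1[C@H:7]2CCCO[C@H:6]2[C@H:5]1F`, with two rings that share C6 and C7. What becomes of the two double bonds that take part? C5-C4 drops to a single bond, and C7-C6 drops to a single bond. Where do the new bonds go? The new bond C5-C6 joins the fluorine-bearing carbon to the oxygen-bearing carbon of the ring. The new bond C4-C7 joins the carbonyl carbon to the remaining alkene carbon. The four-membered ring runs C4, C5, C6, C7, with the carbonyl at C4. The product is drawn with a defined configuration at each of C5, C6 and C7. The class is one in which two molecules become one; the two reaction energies told here are taken between the separate, relaxed molecules of the two sides, as the product side's energy less the reactant side's; energies, geometries and harmonic frequencies alike come from B3LYP-D3(BJ)/def2-SVP, gas phase; each species counts as an ideal gas at 1 atm, 298.15 K. The electronic reaction energy of this step, -36.4 kcal/mol, becomes -19.3 kcal/mol in free energy: the correction amounts to +17.1 kcal/mol. +14.3 kcal/mol is the entropy term by itself: two freely moving molecules have become one, which trades translation and rotation for vibration; zero-point energy and thermal enthalpy make up the other +2.8 kcal/mol of the correction. Over all 22,021 computed steps in which two molecules become one, whatever their class, none larger than 28 non-hydrogen atoms, the median of the corrections is +18.1 kcal/mol and four in five fall between +16.1 kcal/mol and +19.7 kcal/mol; for a step whose class is not counted, that gives: electronic reaction energy plus 18.1 kcal/mol, margin 2.0 kcal/mol. That margin comes from the classes counted, most of them cycloadditions, and does not hold for every class: many steps that join two molecules add only about 15 kcal/mol. Narrowed to this class (85 counted steps) the median correction is +17.1 kcal/mol and four in five fall between +16.0 kcal/mol and +18.3 kcal/mol; this step lies inside that range. Knowing the class sharpens the estimate: add 17.1 kcal/mol to the electronic reaction energy of a further step to reach the one in free energy, margin 1.2 kcal/mol (how far that range reaches from its median); it is the correction's spread that the margin measures: how accurate the reaction energy is at this level is another matter. Worked on this step, the rule by the count of molecules gives -18.3 kcal/mol; computed: -19.3 kcal/mol; 1.0 kcal/mol apart, inside the count's margin of 2.0 kcal/mol. With the class's median, -36.4 kcal/mol plus 17.1 kcal/mol, the estimate for this step, -19.3 kcal/mol, meets the computed value to the tenth; of the two the class's rule lands nearer.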